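The ketene `O=[C:8]=[CH:4]Br` carries a bromine and a hydrogen on its terminal carbon C4, and that carbon is doubly bonded to the central carbon C8, which in turn is doubly bonded to the ketene oxygen. The aldehyde `C[Si](C)(C)OC[CH:7]=[O:2]` has its carbonyl carbon C7 doubly bonded to O2, and C7 also bears one hydrogen and a methylene group that leads through an oxygen to a trimethylsilyl group. The bromine thus sits directly on one reacting carbon and the silyloxymethyl group directly on the other.

The step drawn here, read from left to right, is a [2+2] cycloaddition of a ketene with a carbonyl compound to a beta-lactone.

Two bonds form, C4-C7 and C8-O2, and each of them links one partner to the other. C4-C8 drops to a single bond, and C7-O2 drops to a single bond. The product `C[Si](C)(C)OC[C@@H:7]1[O:2][C:8](=O)[C@H:4]1Br` contains a four-membered ring. The bromine stays on C4 and the silyloxymethyl group stays on C7.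

The forecaster reasoned that the bromine should make the ketene a good acceptor. It expected C8 to be strongly electrophilic and O2 to be the natural nucleophile. It expected C8-O2 to build up first. The forecaster thought that C4 would swing onto C7 only after that. The forecaster pictured a path in two stages: carbon-oxygen bonding and then ring closure. The forecaster argued that the silyloxymethyl group and the bromine should both lower the barrier. The forecaster judged that the transition state would be central.

The path can now be followed from the reactant end, and two distances are the ones to follow: C4-C7 and C8-O2. What follows is electronic energy at B3LYP-D3(BJ)/def2-SVP in the gas phase wherever nothing else is named, with each barrier counted from the complex of the two partners. Bond orders are Wiberg bond orders in the IAO basis.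

How far apart do these atoms stand near the start of the climb? 2% into the stretch of the path in which the bonds change, the electronic energy at B3LYP-D3(BJ)/def2-SVP in the gas phase stands at 10.3 kcal/mol above the complex of the two partners; C4-C7 is 2.54 Å long (bond order 0.06), C8-O2 is 2.33 Å long (0.06).

The next thing to locate is the saddle point itself. The transition state comes at 33% of the stretch of the path in which the bonds change. As for its place on the path, the blind forecast that the transition state would be central does not hold: judged by how far the bond changes have come, the transition state is early. In the calculation, the saddle point carries a 19.9 kcal/mol barrier in electronic energy above the complex of the two partners at B3LYP-D3(BJ)/def2-SVP in the gas phase. Beside it stands a 21.4 kcal/mol barrier in electronic energy above the complex of the two partners at ωB97M-V/def2-TZVP//B3LYP-D3(BJ)/def2-SVP in the gas phase. On the height, the blind forecast of 23.0 kcal/mol for the barrier in electronic energy above the complex of the two partners at B3LYP-D3(BJ)/def2-SVP in the gas phase came out 3.1 kcal/mol too high.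

What remains to ask is how the two new bonds share the path. Do they change together or one after the other? One way to ask this is to note where along the stretch each bond stands at the midpoint of its change. C4-C7 reaches half of its change at 42% of the stretch of the path in which the bonds change, and C8-O2 reaches half of its change at 43% of that stretch. At the transition state, C4-C7 and C8-O2 are about equally far along. The blind forecast that C8-O2 would change before C4-C7 along the path stays open: the calculation does not settle it. Turning to the profile of the bond changes, the forecast that the path would run in two stages does not hold: along the path the bonds change in one stage.

Each of the two distances can be read once more at the close of the stretch in which the bonds change, with the energy alongside. 100% into the stretch of the path in which the bonds change, the electronic energy at B3LYP-D3(BJ)/def2-SVP in the gas phase stands at 18.1 kcal/mol below the complex of the two partners; C4-C7 is 1.58 Å long (bond order 0.94), C8-O2 is 1.39 Å long (0.97). At 100% of that stretch the path is not yet at its end: the energy there lies 13.0 kcal/mol above the minimum at the product end of the path. The step has a reaction energy in electronic energy between the minima at the two ends of the path at B3LYP-D3(BJ)/def2-SVP in the gas phase that comes to -31.1 kcal/mol.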